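Bonds to make in `CC(=O)[CH:4]=[N+:6]=[N-:7].COC[C:1]#[N:5]>>COC[C:1]1=[N:5][N:7]=[N:6][C@@H:4]1C(C)=O`: C4-C1 and N7-N5, two in all, and none to break outright. The step drawn here, read from left to right, is a 1,3-dipolar cycloaddition of a diazo compound to a nitrile.

Note to self, the partners as drawn. The diazo partner, `CC(=O)[CH:4]=[N+:6]=[N-:7]`, has a three-atom chain running C4, N6, N7. C4 carries one hydrogen and an acetyl group, with the carbonyl carbon of that group bonded directly to C4, and C4 is double-bonded to N6. N6 holds the formal plus charge, and N7, at the open end of the chain, holds the formal minus charge. The carbonyl group of the acetyl takes no part in the drawn change. The nitrile partner, `COC[C:1]#[N:5]`, is methoxyacetonitrile: C1 is triple-bonded to N5, and the other substituent on C1 is a methoxymethyl group, with its methylene carbon between C1 and the ether oxygen.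

Pairing of the ends: C4 meets C1 and N7 meets N5, so the carbon end of the diazo unit bonds to the nitrile carbon and its terminal nitrogen bonds to the nitrile nitrogen. C4-N6 drops to a single bond. C1-N5, drawn triple in the nitrile, is drawn double in the product. N6-N7 is drawn double on both sides of the arrow.

New in `COC[C:1]1=[N:5][N:7]=[N:6][C@@H:4]1C(C)=O`: a five-membered ring of C1, N5, N7, N6 and C4, with both formal charges gone. C4 is now a stereocentre, bearing its hydrogen, the acetyl group, N6 and C1, and C1 keeps the methoxymethyl group.

On geometries from B3LYP-D3(BJ)/def2-SVP throughout: electronic energies in the gas phase, with barriers from the separated molecules. From B3LYP-D3(BJ)/def2-SVP to B3LYP-D3(BJ)/def2-TZVP this step's barrier goes from 19.1 kcal/mol to 23.0 kcal/mol: by +3.9 kcal/mol. The class's own record, 47 steps computed alike: a median move of +3.2 kcal/mol, eight of ten from +2.3 kcal/mol to +7.0 kcal/mol: this step lies inside that span. A next step of this class computed alike: its barrier at B3LYP-D3(BJ)/def2-SVP plus the class's median, give or take 3.8 kcal/mol, is what to expect at B3LYP-D3(BJ)/def2-TZVP: it held in eight of ten or more of these steps. For this step too the sum came within the allowance: 22.3 kcal/mol, 0.7 kcal/mol from its barrier at B3LYP-D3(BJ)/def2-TZVP; taken as it is, the barrier at B3LYP-D3(BJ)/def2-SVP misses that at B3LYP-D3(BJ)/def2-TZVP by 3.9 kcal/mol; this step is one of the 47 steps counted.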